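Let us start with what is drawn on the board, `FC(F)[c:11]1[c:5]([O:13][CH2:7][CH:4]=[CH2:12])[cH:10][cH:9][cH:8][cH:1]1`. An allyl chain hangs from the ether oxygen O13, which sits on ring carbon C5. Next to C5 in the ring is C11, and C11 carries the difluoromethyl group. The allyl chain runs from the methylene C7 through C4 to the terminal methylene C12. In the product, `FC(F)[C@:11]1([CH2:12][CH:4]=[CH2:7])[C:5](=[O:13])[CH:10]=[CH:9][CH:8]=[CH:1]1`, that chain is attached the other way round. C11-C12 forms and O13-C7 breaks. C5-O13 rises to a double bond, and so does C7-C4, while C4-C12 drops to a single bond. C11 ends with four carbon neighbours: the difluoromethyl carbon, C12, C5 and C1. The six atoms C11, C5, O13, C7, C4 and C12 make up the ring of the transition state, and its shape is a chair.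

What would one say from the structures alone? The forecaster reasoned that a pericyclic shift of this kind should pass over one transition state, so it expected a path without any pause. It thought that the carbon-oxygen bond would stretch while the new carbon-carbon bond was still long, because making that bond should cost the ring its special stabilisation. The forecaster argued that the difluoromethyl group on C11 would pull electron density away from the attacked carbon, and that this should push the barrier above that of a plain allyl aryl ether. It also judged that the product should be less stable than the reactant, so the transition state was expected on the late side.

Now we walk the path, and two conventions come along. For the bonds, the bond orders are of Wiberg's kind, in the IAO basis. For the energies, barriers are counted from the minimum at the reactant end of the path; unless something else is named they are given in electronic energy, in the gas phase, at B3LYP-D3(BJ)/def2-SVP.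

We look at the ether linkage and at the gap between ring carbon and allyl terminus on the way up: at 24% of the stretch of the path in which the bonds change the electronic energy at B3LYP-D3(BJ)/def2-SVP in the gas phase is 24.6 kcal/mol above the minimum at the reactant end of the path, with C11-C12 at 2.48 Å (bond order 0.11), O13-C7 at 1.81 Å (0.64). Where is the top? The calculation places it as follows: the transition state comes at 51% of the stretch of the path in which the bonds change. About its position: the blind forecast that the transition state would be late does not hold: judged by how far the bond changes have come, the transition state is central. There we find a 31.6 kcal/mol barrier in electronic energy above the minimum at the reactant end of the path at B3LYP-D3(BJ)/def2-SVP in the gas phase. The second level, on the same geometry, returns a 37.5 kcal/mol barrier in electronic energy above the minimum at the reactant end of the path at ωB97M-V/def2-TZVP//B3LYP-D3(BJ)/def2-SVP in the gas phase. As for the height, the blind forecast of 35.0 kcal/mol for the barrier in electronic energy above the minimum at the reactant end of the path at B3LYP-D3(BJ)/def2-SVP in the gas phase was 3.4 kcal/mol too high.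

Which of the two bonds is further along up there? O13-C7 is further along than C11-C12 at the transition state. The midpoints of the two changes can be set side by side: O13-C7 is half changed at 37% of the stretch of the path in which the bonds change, and C11-C12 is half changed at 61% of that stretch. On the sequence, then, the blind forecast that O13-C7 would change before C11-C12 along the path holds: along the path C11-C12 lags behind O13-C7.

Next we go to the product end and look at the same two pairs of atoms again: at 97% of the stretch of the path in which the bonds change the electronic energy at B3LYP-D3(BJ)/def2-SVP in the gas phase is 17.9 kcal/mol above the minimum at the reactant end of the path, with C11-C12 at 1.68 Å (bond order 0.84), O13-C7 at 2.54 Å (0.04). The blind forecast that the path would run in one stage holds: the path has a single stage.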